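`F[C:3]([CH:1]=[CH2:8])=[CH2:5].CO/[CH:6]=[CH:4]/C=O`

Notes to self on one cycloaddition step, and on what its barrier looks like at four levels.

Six carbons carry all the bond changes: C8, C1, C3 and C5 from `C=CC(=C)F`, C6 and C4 from `CO/C=C/C=O`. At the saddle point these reacting atoms form a ring of six, the shape is endo, and the four-carbon unit is s-cis. The labelled reaction is `F[C:3]([CH:1]=[CH2:8])=[CH2:5].CO/[CH:6]=[CH:4]/C=O>>CO[C@@H:6]1[CH2:8][CH:1]=[C:3](F)[CH2:5][C@H:4]1C=O`.

Reading the structures as drawn. In the first reactant C3 bears the fluorine and sits between C1 and C5; C8 and C5 are the two methylene ends. In the second reactant C6 bears the methoxy group and C4 bears the aldehyde group. Two bonds form. C8-C6 is a new bond, and C5-C4 is a new bond. C8-C1 drops to a single bond, C3-C5 drops to a single bond, and C6-C4 drops to a single bond. C1-C3 rises to a double bond. The product `CO[C@@H]1CC=C(F)C[C@H]1C=O` is a six-membered carbocycle with the fluorine on its one remaining double bond, and the methoxy and aldehyde groups on neighbouring ring carbons.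

What the drawing leaves open: how high is the barrier? What does each of the other levels give for it, with the structures kept as they were optimised? And what is the reaction energy at each?

Convention before any energy: the level is B3LYP-D3(BJ)/def2-SVP in the gas phase and the energies are given in electronic energy, unless something else is named; a barrier is counted from the separated molecules.

Barriers, one level after another: with the saddle point and the minima on both sides kept as optimised at B3LYP-D3(BJ)/def2-SVP, the barrier in electronic energy above the separated molecules in the gas phase comes to 18.4 kcal/mol at B3LYP-D3(BJ)/def2-SVP, 20.2 kcal/mol at M06-2X/6-31G(d), 24.8 kcal/mol at ωB97X-D/6-311+G(d,p) and 26.5 kcal/mol at ωB97X-D/def2-TZVP.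

Reaction energies next, same order of levels. For the geometry's own level the calculation finds a -35.8 kcal/mol reaction energy in electronic energy between the separate, relaxed molecules of the two sides at B3LYP-D3(BJ)/def2-SVP in the gas phase. The second level on my list comes out with a -42.7 kcal/mol reaction energy in electronic energy between the separate, relaxed molecules of the two sides at M06-2X/6-31G(d)//B3LYP-D3(BJ)/def2-SVP in the gas phase. Third in line is a -38.6 kcal/mol reaction energy in electronic energy between the separate, relaxed molecules of the two sides at ωB97X-D/6-311+G(d,p)//B3LYP-D3(BJ)/def2-SVP in the gas phase. The fourth entry is a -36.5 kcal/mol reaction energy in electronic energy between the separate, relaxed molecules of the two sides at ωB97X-D/def2-TZVP//B3LYP-D3(BJ)/def2-SVP in the gas phase.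

Now the shifts of the barrier against the geometry's own level, which is what I want to have at hand when I meet a barrier quoted for this step. For the second level, going from B3LYP-D3(BJ)/def2-SVP to M06-2X/6-31G(d)//B3LYP-D3(BJ)/def2-SVP, in electronic energy in the gas phase, raises the barrier, counted from the separated molecules, by 1.8 kcal/mol. For the third, going from B3LYP-D3(BJ)/def2-SVP to ωB97X-D/6-311+G(d,p)//B3LYP-D3(BJ)/def2-SVP, in electronic energy in the gas phase, raises the barrier, counted from the separated molecules, by 6.4 kcal/mol. For the fourth, going from B3LYP-D3(BJ)/def2-SVP to ωB97X-D/def2-TZVP//B3LYP-D3(BJ)/def2-SVP, in electronic energy in the gas phase, raises the barrier, counted from the separated molecules, by 8.2 kcal/mol.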